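Each of the three carbons that react in `[H]/N=[CH:6]\[C:7](N)=[CH:3]/N>>N=[C:6]=[C:7](N)[CH2:3]N` carries a nitrogen as drawn: C6 bears an imine nitrogen, itself bearing one hydrogen, and also the hydrogen H6; C7 bears an amino group; C3 bears a second amino group and one hydrogen. The class of this step gathers steps that start from one molecule, drawn from a public data set and recomputed at one level, in each of which, as here, a carbon-hydrogen bond forms, a carbon-hydrogen bond breaks, a carbon-carbon single bond becomes a double bond and a carbon-carbon double bond becomes a single bond. Of a structure only the changing bonds, and which of them have an atom in common, decide on membership; 8 non-hydrogen atoms is the largest member's size. The reactant is an open chain of these three carbons, C6, C7 and C3, with the imine nitrogen as a fourth chain atom at the C6 end. Read from that nitrogen, the chain is an azadiene: one double bond joins the nitrogen to C6, a second joins C7 to C3, and the single bond C7-C6 stands between them. The hydrogen H6 stands on one end of the three-carbon chain, and C3 is the other end, two bonds from C6. C6-H6 breaks and C3-H6 forms in the same step. C7-C6 rises to a double bond, and C7-C3 drops to a single bond. At the saddle point C3, C7, C6 and H6 form a ring of four atoms. The product is a ketenimine: C6, now free of hydrogen, bears two double bonds, one to its nitrogen and the new one to C7, while C3 is a methylene carbon bearing the former H6, a further hydrogen and its amino group. In this class one molecule passes through the saddle point; level, geometries and harmonic frequencies: B3LYP-D3(BJ)/def2-SVP, gas phase; both barriers count from the minimum at the reactant end of the path. Zero-point energy is what a molecule's vibrations keep at absolute zero; a barrier takes in its change from starting point to saddle point. This step has an electronic barrier of 74.6 kcal/mol; with zero-point energy it stands at 70.5 kcal/mol: a correction of -4.1 kcal/mol. Four in five of 194 counted steps of the class show a correction from -4.6 kcal/mol to -3.4 kcal/mol, median -4.1 kcal/mol; this step's correction lies inside that range. For a further step of the class: its electronic barrier less 4.1 kcal/mol, margin 0.7 kcal/mol: enough in at least four of five counted steps. For this step the median correction gives 70.5 kcal/mol, the computed barrier 70.5 kcal/mol: a gap of 0.0 kcal/mol, inside the margin.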